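`[Pd:3](<-[P:5](C)(C)C)([Br:6])[CH2:4][CH2:1]c1c(NC(c2c3n(ccc(c3)N(C)C)nc2)=O)cccc1>>[PdH:3]<-1(<-[CH:1](c2ccccc2NC(=O)c2c3cc(N(C)C)ccn3nc2)=[CH2:4]1)([Br:6])<-[P:5](C)(C)C`

Walk in from the far end of this structure. A dimethylamino group sits on the six-membered ring of a fused pair, and the five-membered partner holds neighbouring nitrogens, one of them shared at the fusion, and carries the amide carbonyl. The amide nitrogen sits on a benzene ring, and the next ring carbon holds C1, which leads through C4 to Pd3. Arrows in the drawing mark atoms through which ligands lend electrons to the metal, and neighbouring carbons with arrows are held side-on as one unit. In the starting complex Pd3 holds trimethylphosphine and bromide. The drawing leaves it out, but at the start H1 and C1 are already held by Pd3, an agostic contact. The change drawn is a beta-hydride elimination at palladium. By the drawing, Pd3-H1 forms, and C1-H1 breaks; C1 joins Pd3 as part of the bound alkene. The origin of the energies and geometries is a neural network potential, OrbMol v2. At the start C4 stands across Pd3 from P5, at the end the former H1 from Br6, and no rearranged form was computed.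

The forecaster worked from the drawing, the kind of step and a note on the starting form, with no number in hand. It reasoned that the agostic start had already paid for most of the approach to the metal, leaving H1 a short move from carbon to palladium while C1 and C4 built a double bond held side-on. Bromide, a weak partner across the metal from the agostic hydrogen, looked ready to let the hydride form comfortably, and turning C4 into part of a neutral alkene promised relief for the unhappy pairing of that alkyl carbon with the strongly donating phosphine opposite. The aryl group on C1 seemed to help, with a weak benzylic bond and a new alkene conjugated with the ring, though the amide beside it made the ring bulky, and twisting looked likely to take some of that gain back. The electron-rich fused rings were judged too remote to matter much. Trading a metal-alkyl and a carbon-hydrogen bond for a metal-hydride and an alkene bond struck the forecaster as slightly uphill on neutral palladium, which pointed to a low barrier and a product a little above the start. It pictured a fairly late saddle, with Pd3-H1 almost at hydride length and C1-H1 well stretched.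

Now the calculation. This is a single step of the cycle, from a complex taken as already formed. Follow the moving hydrogen first. C1-H1 passes from 1.20 Å at the outset to 1.64 Å at the top. The guess of 1.58 Å for C1-H1 at the transition state turned out 0.06 Å too short. At the top Pd3-H1 is 1.57 Å, at the finish 1.53 Å. The forecast of 1.58 Å for Pd3-H1 in the transition state proved 0.01 Å too long. The frame around it comes next. At the outset Pd3-C1 is 2.30 Å, at the top 2.26 Å. Pd3-C4 is 2.01 Å at the outset, 2.13 Å at the top and 2.28 Å at the finish. C4-C1 is 1.49 Å at the outset, 1.41 Å at the top and 1.36 Å at the finish. At the outset Pd3-P5 is 2.36 Å, at the top 2.30 Å, at the finish 2.24 Å. Pd3-Br6 stands at 2.52 Å at the top, against 2.46 Å at the outset and 2.56 Å at the finish. The angle P5-Pd3-H1 moves from 91° at the top to 79° at the finish.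

On to the energies. OrbMol v2 approximates ωB97M-V/def2-TZVPD; a small network taught at that level on like steps corrected the electronic energies. Zero-point energy is not part of the electronic energies, while a hydrogen moves in this step. The scale is gas-phase electronic energy, from the starting minimum. The computation yields a climb of 2.0 kcal/mol to the saddle point. A single initial conformer lies behind the barrier. The step ends 1.9 kcal/mol below its start. The guess for the barrier, 5.5 kcal/mol, ended up 3.5 kcal/mol too high. On end minus start the forecaster named 3.0 kcal/mol, which is 4.9 kcal/mol too high. One barrier of the step, forward or back, is near the error of the method.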